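Which groups sit on or next to the reacting atoms of `O=c1o[cH:8][cH:2][cH:5][cH:6]1.O=[N+]([O-])/[CH:7]=[CH:3]/C1CC1>>O=C1O[C@@H:8]2[CH:2]=[CH:5][C@H:6]1[C@@H:7]([N+](=O)[O-])[C@@H:3]2C1CC1`?

As drawn, from left to right, this step is a Diels-Alder reaction of a 2-pyrone with an alkene.

What lies around the reacting atoms of the ring in `O=c1[cH:6][cH:5][cH:2][cH:8]o1`? The six-membered ring holds one oxygen, one carbonyl carbon and the four carbons C8, C2, C5 and C6, each with one hydrogen. C8 is joined to the ring oxygen, and C6 is joined to the carbonyl carbon. As drawn, the double bonds are C2-C8 and C6-C5, and C5-C2 is the single bond between them.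

What does the partner `O=[N+]([O-])/[CH:7]=[CH:3]/C1CC1` bring? Its double bond is C7-C3. C7 carries the nitro group and one hydrogen, and C3 carries the cyclopropyl group and one hydrogen.

Which bonds change? Two bonds form: C6-C7 joins the carbon beside the carbonyl to the carbon with the nitro group, and C8-C3 joins the carbon beside the ring oxygen to the carbon with the cyclopropyl group. C7-C3 drops to a single bond. C6-C5 and C2-C8 each drop to a single bond, and C5-C2 rises to a double bond.

What is new in `O=C1O[C@@H:8]2[CH:2]=[CH:5][C@H:6]1[C@@H:7]([N+](=O)[O-])[C@@H:3]2C1CC1`? A six-membered ring of carbon atoms has closed, and the ring oxygen and the carbonyl carbon now span it as a link between C8 and C6. Each of these four reacting atoms now has four single bonds, one of them to hydrogen.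

Both barriers count from the separated molecules, at B3LYP-D3(BJ)/def2-SVP in the gas phase, with geometries and harmonic frequencies of that level; in this class two molecules meet at the saddle point. No vibration is ever at rest; what all of them keep at absolute zero is the zero-point energy, and its change enters the barrier. This step has an electronic barrier of 15.0 kcal/mol; with zero-point energy it stands at 16.4 kcal/mol: a correction of +1.4 kcal/mol. Among 180 steps of this class the correction runs from +1.3 kcal/mol to +1.7 kcal/mol in four cases of five, with +1.5 kcal/mol as its median; the step told here lies inside that range. A margin of 0.2 kcal/mol around the electronic barrier plus 1.5 kcal/mol took in at least four in five of these steps: keep it for a further step. For this step the sum is 16.5 kcal/mol, the computed barrier 16.4 kcal/mol: a gap of 0.1 kcal/mol, inside the margin.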